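In `CC(C)(C)[C:1]#[N+:2][N-:5]C` the reacting carbon C1 carries a tert-butyl group and is drawn with a triple bond to N2, which bears the formal positive charge. The other terminus, N5, bears the formal negative charge and a methyl group. In the partner `Br[C:6]#[CH:8]` the alkyne carbon C6 holds the bromine atom, while C8 holds only a hydrogen atom. The product `CC(C)(C)[c:1]1[n:2][n:5](C)[cH:8][c:6]1Br` is a five-membered ring in which C1 is joined to C6 and N5 to C8. Two new bonds are therefore needed: C1-C6 forms and N5-C8 forms. The tert-butyl group and the bromine atom end up on neighbouring ring carbons, and the methyl-bearing nitrogen ends up next to the carbon that holds the hydrogen atom.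

Which energy must be paid to bring the two molecules to the saddle point of this ring closure, and how does that figure depend on the level at which it is evaluated? The saddle point and the minima on both sides were optimised at B3LYP-D3(BJ)/def2-SVP, and every other level discussed below is a single point on those geometries. As to conventions, what follows is electronic energy at B3LYP-D3(BJ)/def2-SVP in the gas phase wherever nothing else is named, with each barrier counted from the separated molecules. At the geometry's own level the calculation finds a barrier of 2.5 kcal/mol in electronic energy above the separated molecules at B3LYP-D3(BJ)/def2-SVP in the gas phase. The accompanying result for the whole step is a -116.7 kcal/mol reaction energy in electronic energy between the separate, relaxed molecules of the two sides at B3LYP-D3(BJ)/def2-SVP in the gas phase.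

What does a change of basis set alone give for this saddle point? On the same geometries the result is a barrier of 4.9 kcal/mol in electronic energy above the separated molecules at B3LYP-D3(BJ)/def2-TZVP//B3LYP-D3(BJ)/def2-SVP in the gas phase. Set against the starting value, in electronic energy in the gas phase, the change from B3LYP-D3(BJ)/def2-SVP to B3LYP-D3(BJ)/def2-TZVP//B3LYP-D3(BJ)/def2-SVP raises the barrier, counted from the separated molecules, by 2.4 kcal/mol.

The next two levels in the series share a different functional. With the first of them the computed result is a barrier of 4.5 kcal/mol in electronic energy above the separated molecules at M06-2X/6-31G(d)//B3LYP-D3(BJ)/def2-SVP in the gas phase. Here, in electronic energy in the gas phase, the change from B3LYP-D3(BJ)/def2-SVP to M06-2X/6-31G(d)//B3LYP-D3(BJ)/def2-SVP raises the barrier, counted from the separated molecules, by 1.9 kcal/mol. The second of the pair returns a barrier of 7.6 kcal/mol in electronic energy above the separated molecules at M06-2X/def2-TZVP//B3LYP-D3(BJ)/def2-SVP in the gas phase. For this level, in electronic energy in the gas phase, the change from B3LYP-D3(BJ)/def2-SVP to M06-2X/def2-TZVP//B3LYP-D3(BJ)/def2-SVP raises the barrier, counted from the separated molecules, by 5.0 kcal/mol.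

One further level remains, and on those geometries it gives a barrier of 6.0 kcal/mol in electronic energy above the separated molecules at ωB97M-V/def2-TZVP//B3LYP-D3(BJ)/def2-SVP in the gas phase. In this last case, in electronic energy in the gas phase, the change from B3LYP-D3(BJ)/def2-SVP to ωB97M-V/def2-TZVP//B3LYP-D3(BJ)/def2-SVP raises the barrier, counted from the separated molecules, by 3.5 kcal/mol.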